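Let us start at the reactant end, with every bond still as drawn. You have two partners. One is `C[C-:5]=[N+:9]=NN`, in which C5 carries a formal negative charge and is double-bonded to N9, which carries a formal positive charge. The other is methane, written `[CH4:6]` to mark the carbon, C6; the one hydrogen on it that takes part is called H6. The product is `C[CH:5](/[N:9]=N\N)[CH3:6]`. Compare the drawings and you can list what has to happen. C6-H6 breaks. C5-H6 forms. C5-C6 forms. So C5 takes up both ends of a bond of methane, and the three reacting atoms C5, C6 and H6 make a ring of three atoms at the transition state. In the product both formal charges are gone.

What is open? Where on the path does the transition state lie? How high is it? And do the three bonds change in one go or in separate stages?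

We need two conventions. For energies, what follows is electronic energy at B3LYP-D3(BJ)/def2-SVP in the gas phase wherever nothing else is named, with each barrier counted from the complex of the two partners. For the bonds, the bond orders are of Wiberg's kind, in the IAO basis and the charges are IAO charges.

Take the last question now: along the path the bonds change in one stage.

Now walk along. Stop at a point in the middle of the stretch and look at H6, which sits between its old carbon and its new one. The calculation gives this for the molecule there: at 51% of the stretch of the path in which the bonds change the electronic energy at B3LYP-D3(BJ)/def2-SVP in the gas phase is 36.4 kcal/mol above the complex of the two partners, with C5-H6 at 1.31 Å (bond order 0.41), C5-C6 at 2.25 Å (0.29), C6-H6 at 1.26 Å (0.52). Read the three bond orders side by side and you see where each bond stands.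

Where is the top? According to the calculation, the transition state lies at 57% of the stretch of the path in which the bonds change. And how do you class that position? Judged by how far the bond changes have come, the transition state is central. Which of the bonds to C5 has come further there? The answer is that at the transition state, C5-H6 is further along than C5-C6. And the bond of methane against the new bond between the carbons? Here at the transition state, C6-H6 is further along than C5-C6.

How high is the top? The path's own value is a barrier of 37.8 kcal/mol in electronic energy above the complex of the two partners at B3LYP-D3(BJ)/def2-SVP in the gas phase. A second method on the same geometry gives a barrier of 38.4 kcal/mol in electronic energy above the complex of the two partners at ωB97M-V/def2-TZVP//B3LYP-D3(BJ)/def2-SVP in the gas phase.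

Now go past the top, toward the product. What is there to look at? Look at the distance between C5 and C6, and at what remains between C6 and H6. On the product side the calculation finds that at 73% of the stretch of the path in which the bonds change the electronic energy at B3LYP-D3(BJ)/def2-SVP in the gas phase is 28.9 kcal/mol above the complex of the two partners, with C5-H6 at 1.12 Å (bond order 0.83), C5-C6 at 2.19 Å (0.64), C6-H6 at 1.75 Å (0.09).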